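Look at the groups on and next to the reacting atoms in this step: `CC[CH:3]=[N+:4]=[N-:9].CS[CH:2]=[CH2:8]>>CC[C@@H:3]1[N:4]=[N:9][CH2:8][C@@H:2]1SC`. The step drawn here, read from left to right, is a 1,3-dipolar cycloaddition of a diazo compound to an alkene.

What is the molecule on the left? It is the diazo compound `CC[CH:3]=[N+:4]=[N-:9]`. Its carbon C3 carries an ethyl group and one hydrogen, and a double bond joins it to N4. N4 is drawn with a formal plus charge, and a second double bond joins it to the terminal nitrogen N9, which is drawn with a formal minus charge. And its partner? That is the alkene `[CH2:8]=[CH:2]SC`. C2 carries one hydrogen and a methylthio group, attached through sulfur, while C8 is a methylene end with two hydrogens. A double bond joins C2 to C8.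

Which atoms meet? The chain C3, N4, N9 offers its two ends, C3 and N9, to the two alkene carbons. The drawn product pairs them like this: the ethyl-bearing carbon goes to the sulfur-bearing carbon, and the terminal nitrogen goes to the methylene end. So two bonds form, C3-C2 and N9-C8. C3-N4 drops to a single bond, and C2-C8 drops to a single bond. N4-N9 is drawn as a double bond on both sides of the arrow.

What is new in `CC[C@@H:3]1[N:4]=[N:9][CH2:8][C@@H:2]1SC`? It has a five-membered ring that holds both nitrogens, and the formal charges are gone. C3 and C2 are now neighbouring ring stereocentres, each drawn with a defined configuration, with the ethyl group on C3 and the methylthio group on C2.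

Barriers from the separated molecules, in electronic energy, in the gas phase, on geometries optimised at B3LYP-D3(BJ)/def2-SVP. This step's barrier reads 21.2 kcal/mol at B3LYP/def2-SVP and 12.9 kcal/mol at B3LYP-D3(BJ)/def2-SVP, a move by -8.3 kcal/mol. Among the 633 steps of its class computed alike the median move is -8.4 kcal/mol; between -10.2 kcal/mol and -6.8 kcal/mol lie eight of ten: this step lies inside that span. A next step of this class computed alike: its barrier at B3LYP/def2-SVP plus the class's median, give or take 1.8 kcal/mol, is what to expect at B3LYP-D3(BJ)/def2-SVP: it held in eight of ten or more of these steps. Tried on this step: 12.8 kcal/mol expected, 12.9 kcal/mol found at B3LYP-D3(BJ)/def2-SVP: off by 0.1 kcal/mol, inside the allowance.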